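Let us start with what the drawing gives us. The reactant is `[H]/N=[C:6](C(C)=CN)\[C:5](=[N:7]\[H])[NH2:3]`. C6 carries an imine nitrogen with its hydrogen, the branch with the methyl group and the amino-substituted alkene, and C5. C5 in turn holds two nitrogens: the amino group N3 and the imine nitrogen N7. Two carbon-nitrogen double bonds sit next to each other, joined through C6-C5.

Now the product, `[H]/N=[C:6](/C(C)=C\N)[NH:7][C-:5]=[NH2+:3]`. Here N7 stands between C6 and C5, and C5 keeps only its two nitrogens. It is drawn with a negative formal charge, and N3 with a positive one. Reading across the arrow, C6-N7 forms and C6-C5 breaks. In the drawing C5-N7 drops to a single bond, and C5-N3 rises to a double bond. The group on C6 moves from carbon to the neighbouring nitrogen.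

At the saddle point C5, C6 and N7 make a three-membered ring of reacting atoms, while N3 stays outside it, attached to C5.

What does it cost to pass through that ring? And how does the answer depend on the level at which we ask? Before we write an energy on the board we fix our convention: barriers are counted from the minimum at the reactant end of the path; unless something else is named they are given in electronic energy, in the gas phase, at B3LYP-D3(BJ)/def2-SVP.

For the climb to the saddle point we write a 63.2 kcal/mol barrier in electronic energy above the minimum at the reactant end of the path at B3LYP-D3(BJ)/def2-SVP in the gas phase. Across the whole step the calculation finds a reaction energy of 23.4 kcal/mol in electronic energy between the minima at the two ends of the path at B3LYP-D3(BJ)/def2-SVP in the gas phase.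

We keep these structures and change only the level. We begin with the one whose name differs just by the missing correction term, and we get a 62.3 kcal/mol barrier in electronic energy above the minimum at the reactant end of the path at B3LYP/def2-SVP//B3LYP-D3(BJ)/def2-SVP in the gas phase. Set against our starting value, going from B3LYP-D3(BJ)/def2-SVP to B3LYP/def2-SVP//B3LYP-D3(BJ)/def2-SVP, in electronic energy in the gas phase, moves the barrier, counted from the minimum at the reactant end of the path, by 0.9 kcal/mol, which counts as about the same. For the two ends of the path this level has a reaction energy of 22.4 kcal/mol in electronic energy between the minima at the two ends of the path at B3LYP/def2-SVP//B3LYP-D3(BJ)/def2-SVP in the gas phase.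

Then the remaining level on our board, which yields a 62.6 kcal/mol barrier in electronic energy above the minimum at the reactant end of the path at ωB97M-V/def2-TZVP//B3LYP-D3(BJ)/def2-SVP in the gas phase. Its companion number for the step is a reaction energy of 23.0 kcal/mol in electronic energy between the minima at the two ends of the path at ωB97M-V/def2-TZVP//B3LYP-D3(BJ)/def2-SVP in the gas phase. As for the distance from where we started, going from B3LYP-D3(BJ)/def2-SVP to ωB97M-V/def2-TZVP//B3LYP-D3(BJ)/def2-SVP, in electronic energy in the gas phase, moves the barrier, counted from the minimum at the reactant end of the path, by 0.6 kcal/mol, which counts as about the same.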